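Start with the bonds to be made in `C/[CH:2]=[CH:6]\[CH:1]=[CH2:4].C1COC([CH:8]=[O:3])O1>>C[C@@H:2]1[CH:6]=[CH:1][CH2:4][O:3][C@H:8]1C1OCCO1`: C2-C8 and C4-O3. Where do they come from? C2 and C4 are the two ends of the diene `[CH2:4]=[CH:1]/[CH:6]=[CH:2]\C`: C2 bears the methyl group and C4 is a methylene end. C8 and O3 are the carbon and the oxygen of the aldehyde group in `[O:3]=[CH:8]C1OCCO1`. Now follow the other bonds on the drawing. C8-O3 drops to a single bond. C2-C6 drops to a single bond, C1-C4 drops to a single bond, and C6-C1 rises to a double bond. Walk round the reacting atoms and you count C2, C6, C1, C4, O3 and C8, a ring of six atoms at the transition state. In the product `C[C@@H:2]1[CH:6]=[CH:1][CH2:4][O:3][C@H:8]1C1OCCO1` you find O3 bonded to both C4 and C8, in a ring of six atoms.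

What differs from one member to the next? All five members take the same diene. The difference is the group on C8, attached directly to a reacting carbon. You have met the 1,3-dioxolan-2-yl group already: its attached carbon stands in a ring of five atoms and carries two oxygens. Acetoxymethyl, in `CC(=O)OC[CH:8]=[O:3]`, puts a methylene on C8, and that methylene carries the ester oxygen. Difluoromethyl, in `[O:3]=[CH:8]C(F)F`, has two fluorines on its attached carbon. Oxazol-2-yl, in `[O:3]=[CH:8]c1ncco1`, is again a ring of five atoms, its attached carbon bound to one oxygen and one nitrogen. Dimethoxymethyl, in `COC([CH:8]=[O:3])OC`, carries two oxygens on its attached carbon, in an open chain. You can sort them at once: two groups bring a ring to C8, and three bring an open chain.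

How high is each barrier, and what changes along with it? One convention comes before any energy: here the level is ωB97M-V/def2-TZVP//B3LYP-D3(BJ)/def2-SVP in the gas phase, energies are told in electronic energy and a barrier is measured from the separated molecules, save where something else is named. The calculation ranks the five members in rising order of the barrier in electronic energy above the separated molecules at ωB97M-V/def2-TZVP//B3LYP-D3(BJ)/def2-SVP in the gas phase: the difluoromethyl member, 23.0 kcal/mol; the 1,3-dioxolan-2-yl member, 24.1 kcal/mol; the dimethoxymethyl member, 26.0 kcal/mol, and the oxazol-2-yl member, 26.3 kcal/mol, about the same; the acetoxymethyl member, 27.4 kcal/mol.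

Take the reaction energy next. Computed, the members line up in rising order of the reaction energy in electronic energy between the separate, relaxed molecules of the two sides at ωB97M-V/def2-TZVP//B3LYP-D3(BJ)/def2-SVP in the gas phase: the difluoromethyl member, -33.1 kcal/mol; the 1,3-dioxolan-2-yl member, -31.7 kcal/mol, and the dimethoxymethyl member, -31.1 kcal/mol, about the same; the oxazol-2-yl member, -27.9 kcal/mol, and the acetoxymethyl member, -27.6 kcal/mol, about the same. Does the reaction energy go along with the barrier here?

Among the five members, in every pair that differs in both, the lower barrier in electronic energy above the separated molecules at ωB97M-V/def2-TZVP//B3LYP-D3(BJ)/def2-SVP in the gas phase goes with the lower reaction energy between the separate, relaxed molecules of the two sides; in two further pairs the barrier differs though the reaction energy does not.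

And the new carbon-oxygen bond at the transition state? The optimised structures line up in rising order of the length of C4-O3 at the transition state: the oxazol-2-yl member, 1.97 Å; the acetoxymethyl member, 2.04 Å, and the dimethoxymethyl member, 2.05 Å, about the same; the difluoromethyl member, 2.09 Å, and the 1,3-dioxolan-2-yl member, 2.10 Å, about the same. Does the C4-O3 distance go along with the barrier here?

Among the five members, in six of the seven pairs that differ in both, the lower barrier in electronic energy above the separated molecules at ωB97M-V/def2-TZVP//B3LYP-D3(BJ)/def2-SVP in the gas phase goes with the longer C4-O3 distance at the transition state, in the other one with the shorter; in two further pairs the barrier differs though that distance does not.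

Now for the bond orders: the bond orders are of Wiberg's kind, in the IAO basis, at B3LYP-D3(BJ)/def2-SVP. How far have the two new bonds come in the 1,3-dioxolan-2-yl member? There, C2-C8 stands at 50% of its change in bond order at the transition state of the 1,3-dioxolan-2-yl member, and C4-O3 stands at 33% of its change in bond order. Put side by side, at the transition state of the 1,3-dioxolan-2-yl member, C4-O3 is less advanced than C2-C8. And where does the saddle point stand along the path? In the calculation, the transition state is central in all five members.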